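The reactant `CC[CH2:8][C:5]1([N+:9](C)(C)[O-:4])CCC1` contains a cyclobutane ring. Its ring carbon C5 is quaternary: it bears the nitrogen N9 and the propyl chain. N9 carries two methyl groups and the negatively charged oxygen O4, and it holds the positive formal charge. Next to C5 stands the methylene carbon C8 of the chain, and H8 is one of its hydrogens. The step as drawn is `CC[CH2:8][C:5]1([N+:9](C)(C)[O-:4])CCC1>>CC[CH:8]=[C:5]1CCC1.C[N:9](C)[OH:4]`.

As drawn, from left to right, this step is a Cope elimination.

Reading the two sides against each other, H8 passes from C8 to O4. The H8-O4 bond forms, H8-C8 and C5-N9 break, and C8-C5 rises to a double bond. The products are the alkene `CCC=C1CCC1` and `CN(C)O`.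

From the structures, O4 should act as a strong internal base. The forecaster reasoned that the quaternary carbon C5 would hold its bond to N9 weakly. A trisubstituted double bond should also ease the saddle point. Its place on the cyclobutane ring should cost some energy in return. The forecaster expected a step easier than a plain open-chain case. It reasoned that the loss of the separated charges would supply the driving force. It also argued that a strong oxygen-hydrogen bond and the new double bond would outweigh the two bonds lost. The reaction should therefore release energy overall.

How high is the saddle point? For this question, what follows is electronic energy at ωB97M-V/def2-TZVP on geometries from B3LYP-D3(BJ)/def2-SVP in the gas phase, with each barrier counted from the reactant at its lowest located minimum, wherever nothing else is named. The calculation gives a barrier of 32.1 kcal/mol above the reactant at its lowest located minimum, in electronic energy at ωB97M-V/def2-TZVP//B3LYP-D3(BJ)/def2-SVP in the gas phase.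

The blind forecast of 26.0 kcal/mol for the barrier in electronic energy above the reactant at its lowest located minimum at ωB97M-V/def2-TZVP//B3LYP-D3(BJ)/def2-SVP in the gas phase was 6.1 kcal/mol too low.

The same structures can be scored in other ways: one set of structures, the saddle point and the minima on both sides as optimised at B3LYP-D3(BJ)/def2-SVP, gives a barrier in electronic energy above the reactant at its lowest located minimum in the gas phase of 22.5 kcal/mol at B3LYP-D3(BJ)/def2-SVP, 25.6 kcal/mol at B3LYP-D3(BJ)/6-31G(d), 24.2 kcal/mol at PBE0-D3(BJ)/def2-SVP, 30.3 kcal/mol at ωB97X-D/6-311+G(d,p) and 32.1 kcal/mol at ωB97M-V/def2-TZVP. Each alternative stands at its own distance from the level of the geometries. For the first of them, in electronic energy in the gas phase, the change from B3LYP-D3(BJ)/def2-SVP to B3LYP-D3(BJ)/6-31G(d)//B3LYP-D3(BJ)/def2-SVP raises the barrier, counted from the reactant at its lowest located minimum, by 3.1 kcal/mol. The next alternative is a change of functional, and here in electronic energy in the gas phase, the change from B3LYP-D3(BJ)/def2-SVP to PBE0-D3(BJ)/def2-SVP//B3LYP-D3(BJ)/def2-SVP raises the barrier, counted from the reactant at its lowest located minimum, by 1.7 kcal/mol. Last in this series, in electronic energy in the gas phase, the change from B3LYP-D3(BJ)/def2-SVP to ωB97X-D/6-311+G(d,p)//B3LYP-D3(BJ)/def2-SVP raises the barrier, counted from the reactant at its lowest located minimum, by 7.8 kcal/mol.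

The medium remains. With a first continuum, at B3LYP-D3(BJ)/def2-SVP, in electronic energy, a conductor-like polarizable continuum model of acetonitrile in place of the gas phase raises the barrier, counted from the reactant at its lowest located minimum, by 4.2 kcal/mol. In the same solvent, at B3LYP-D3(BJ)/def2-SVP, in electronic energy, the SMD (solvation model based on density) continuum model of acetonitrile in place of the gas phase raises the barrier, counted from the reactant at its lowest located minimum, by 2.9 kcal/mol. Turning to the other solvent, at B3LYP-D3(BJ)/def2-SVP, in electronic energy, a conductor-like polarizable continuum model of toluene in place of the gas phase raises the barrier, counted from the reactant at its lowest located minimum, by 2.3 kcal/mol. Its second model completes the set: at B3LYP-D3(BJ)/def2-SVP, in electronic energy, the SMD (solvation model based on density) continuum model of toluene in place of the gas phase moves the barrier, counted from the reactant at its lowest located minimum, by 0.9 kcal/mol: the two values count as about the same.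

What remains is where the step leads. The path ends with a reaction energy that comes to -3.7 kcal/mol between the minima at the two ends of the path, in electronic energy at ωB97M-V/def2-TZVP//B3LYP-D3(BJ)/def2-SVP in the gas phase. The same path shows a reaction energy that comes to -9.0 kcal/mol between the minima at the two ends of the path, in electronic energy at B3LYP-D3(BJ)/def2-SVP in the gas phase. Separating the molecules gives a reaction energy that comes to 8.8 kcal/mol between the separate, relaxed molecules of the two sides, in electronic energy at ωB97M-V/def2-TZVP//B3LYP-D3(BJ)/def2-SVP in the gas phase.

The blind forecast of -12.0 kcal/mol for the reaction energy in electronic energy between the separate, relaxed molecules of the two sides at ωB97M-V/def2-TZVP//B3LYP-D3(BJ)/def2-SVP in the gas phase was 20.8 kcal/mol too low.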